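Which groups sit on the reacting atoms? The step is drawn as `C1CC([NH2+:1][BH3-:3])C1.[CH2:8]=[O:9]>>C1CC([NH:1][BH2:3])C1.[CH3:8][OH:9]`.

The step drawn here, read from left to right, is a transfer of two hydrogens from an amine borane to a carbonyl group.

What is the amine borane here? In `[BH3-:3][NH2+:1]C1CCC1`, N1 bears a cyclobutyl group, a four-membered carbon ring, and two hydrogens, H1 among them, and carries a formal positive charge. B3, bonded to N1, bears three hydrogens, H3 among them, and carries a formal negative charge.

What takes up the hydrogens? `[CH2:8]=[O:9]` is formaldehyde: C8 bears two hydrogens and a double bond to O9.

Which bonds change? H3 passes from B3 to C8: B3-H3 breaks and H3-C8 forms. H1 passes from N1 to O9: H1-N1 breaks and H1-O9 forms. C8-O9 drops to a single bond.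

What stands on the right? Methanol, `CO`, and `[BH2:3][NH:1]C1CCC1`, in which N1 bears one hydrogen, B3 bears two, and neither carries a formal charge.

A barrier is counted from the separated molecules; nothing was optimised in a solvent model: the gas-phase geometries are kept, and the energy in such a model is computed on them as they are; one level serves throughout, B3LYP-D3(BJ)/def2-SVP, and the energies are electronic. This step's barrier stands at 3.4 kcal/mol in a conductor-like polarizable continuum model of acetonitrile and at 4.3 kcal/mol in the SMD (solvation model based on density) continuum model of acetonitrile: the change of model shifts the barrier by +0.9 kcal/mol. With 292 steps of this class counted, the median of the shifts is +1.4 kcal/mol, and +1.1 kcal/mol to +1.6 kcal/mol is the span of eight in ten; this step, itself counted, lies below that span. Turning to a further step of this class, the barrier in the SMD model of acetonitrile is estimated as the one in the conductor-like model of acetonitrile plus 1.4 kcal/mol, plus or minus 0.3 kcal/mol, the farthest that the span runs from its median; that margin is on the change of model alone. This step's barrier by the rule is 3.4 kcal/mol plus 1.4 kcal/mol, which is 4.8 kcal/mol, while the SMD model of acetonitrile gives 4.3 kcal/mol, a distance of 0.5 kcal/mol, outside the margin; without the 1.4 kcal/mol of the rule the gap is 0.9 kcal/mol. On the same geometries the more reliable ωB97M-V/def2-TZVP puts this step's gas-phase barrier 7.0 kcal/mol higher than B3LYP-D3(BJ)/def2-SVP does.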